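Start with the ring as drawn in `C[Si](C)(C)O[C@H:4]1[CH2:5][N:1](C)[C:6]1=O`. It has four members: N1, C5, C4 and C6. N1 bears a methyl group. C6 is the carbonyl carbon of the ring amide and sits between N1 and C4. C4 bears the trimethylsilyloxy group and one hydrogen. C5 is a plain methylene group between C4 and N1.

The products are `C[N:1]=[C:6]=O` and `[CH2:5]=[CH:4]O[Si](C)(C)C`, so the ring must come apart across two opposite sides. C4-C6 breaks and C5-N1 breaks. In the drawn structures C4-C5 rises to a double bond, and N1-C6 rises to a double bond as well. N1 and C6 leave with the carbonyl oxygen and the methyl group, while C4 and C5 leave with the silyloxy group.

How high is the saddle point for this cleavage? And when somebody quotes that height, which kind of energy do they mean, and from where do they count? A convention has to come before any value: what follows is electronic energy at ωB97M-V/def2-TZVP on geometries from B3LYP-D3(BJ)/def2-SVP in the gas phase wherever nothing else is named, with each barrier counted from the reactant at its lowest located minimum.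

On that footing the calculation gives a barrier of 59.2 kcal/mol in electronic energy above the reactant at its lowest located minimum at ωB97M-V/def2-TZVP//B3LYP-D3(BJ)/def2-SVP in the gas phase.

The bare electronic energy treats the nuclei as standing still. Zero-point energy is the vibrational energy that a molecule keeps even in its lowest state, and it differs between a minimum and a saddle point. Once it is included, going from electronic energy to electronic energy with zero-point energy at B3LYP-D3(BJ)/def2-SVP in the gas phase lowers the barrier, counted from the reactant at its lowest located minimum, by 3.2 kcal/mol. The saddle point then stands at a barrier of 56.0 kcal/mol in electronic energy with zero-point energy above the reactant at its lowest located minimum at ωB97M-V/def2-TZVP//B3LYP-D3(BJ)/def2-SVP in the gas phase.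

The next kind is enthalpy, for which the result is a barrier of 56.2 kcal/mol in enthalpy above the reactant at its lowest located minimum at ωB97M-V/def2-TZVP//B3LYP-D3(BJ)/def2-SVP in the gas phase.

Then comes the free energy, where the plain harmonic treatment yields a barrier of 56.0 kcal/mol in free energy (harmonic, 1 atm) above the reactant at its lowest located minimum at ωB97M-V/def2-TZVP//B3LYP-D3(BJ)/def2-SVP in the gas phase.

What happens when the softest vibrations are handled differently? With that treatment, going from electronic energy to free energy (low modes after Grimme, 1 atm) at B3LYP-D3(BJ)/def2-SVP in the gas phase lowers the barrier, counted from the reactant at its lowest located minimum, by 3.3 kcal/mol.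

What of the starting point of the count? There is one reactant molecule here, yet the path itself ends in a minimum of its own on the reactant side. Counted from that point, the computed value is a barrier of 59.2 kcal/mol in electronic energy above the minimum at the reactant end of the path at ωB97M-V/def2-TZVP//B3LYP-D3(BJ)/def2-SVP in the gas phase.

The standard state remains, and for this one molecule splitting into two the computation arrives at a barrier of 55.9 kcal/mol in free energy (low modes after Grimme, 1 M) above the reactant at its lowest located minimum at ωB97M-V/def2-TZVP//B3LYP-D3(BJ)/def2-SVP in the gas phase.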